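I start where the forecaster started. It could see the two drawn molecules, the three drawn products and the bonds that change. It could see no energy, no length and no geometry of the saddle point.

I read the drawing myself. Partner A is `[O:3]=[CH:2]O`, which bears C2, O3 and H2, and partner B is `[CH3:6][CH2:1][OH:7]`, which bears C1, C6, O7 and H6. The whole step is `O[CH:2]=[O:3].[CH3:6][CH2:1][OH:7]>>[CH2:6]=[CH2:1].[H]/[O+]=[C-:2]\[OH:3].[OH2:7]`. H6 sits on the methyl carbon C6. O7 is the hydroxyl oxygen on C1. H2 is the hydrogen on the formyl carbon C2. O3 is the carbonyl oxygen. C6-H6 breaks and H6-O3 forms. C1-O7 breaks. C2-H2 breaks and O7-H2 forms. That gives `C=C`, `O` and `[H]/[O+]=[C-]\O`. The reacting atoms form a ring of seven atoms.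

Now the forecaster's reasoning, kept short. The forecaster judged a hydrogen on a carbonyl carbon to be a poor donor. It reasoned that the carbene left behind should lie high in energy compared with the acid. The forecaster concluded that the whole step should be strongly uphill. An uphill step of this kind should have a transition state that looks like the products. The forecaster argued that three bonds break while only two form, so the transition state should be short of bonding. It expected the move of H2 to O7 to weigh heaviest in the barrier. It expected the barrier to stand above the reaction energy. From the expected look of the saddle point the forecaster inferred that C1-O7 should be largely broken. It thought that C2-H2 should be stretched well past its normal length.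

I go to the geometry next. I take the formyl hydrogen and commit to that bond. The optimised structures have C2-H2 at 1.11 Å at the reactant end of the path and C2-H2 at 1.53 Å at the transition state. On this length, the forecast of 1.45 Å for C2-H2 was 0.08 Å too short, which counts as a hit.

Next bond, the one from carbon to the hydroxyl oxygen. The calculation finds C1-O7 at 1.42 Å at the reactant end of the path and C1-O7 at 2.00 Å at the transition state. The forecast of 2.05 Å for C1-O7 was 0.05 Å too long, which counts as a hit.

The other three bonds I note quickly. At the saddle point I read O7-H2 at 1.11 Å, H6-O3 at 1.21 Å and C6-H6 at 1.42 Å.

How far has each bond come? I need a convention here: the charges are IAO charges and the bond orders are of Wiberg's kind, in the IAO basis, at B3LYP-D3(BJ)/def2-SVP. For the hydrogen that leaves C2, C2-H2 has made 66% of its change in bond order at the transition state, and O7-H2 has made 67% of its change in bond order. For the bond to the leaving oxygen, C1-O7 has made 62% of its change in bond order. For the hydrogen that leaves C6, C6-H6 has made 61% of its change in bond order, and H6-O3 has made 58% of its change in bond order. Over the whole set, the several forming and breaking bonds have made 63% of their change in bond order on average. As for where the saddle point lies, the blind forecast that the transition state would be late holds: the saddle point is late.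

What moves in the imaginary mode? The saddle point has a single imaginary frequency of 1342i cm-1. In that motion C6-H6 makes up 44% of the stretching of the several forming and breaking bonds in the imaginary mode, and H6-O3 makes up 39% of the stretching of the several forming and breaking bonds in the imaginary mode.

Now the energies. One convention for them: energies are given in electronic energy at ωB97M-V/def2-TZVP//B3LYP-D3(BJ)/def2-SVP in the gas phase, unless something else is named, and a barrier is counted from the separated molecules. The products come out with a 58.5 kcal/mol reaction energy in electronic energy between the separate, relaxed molecules of the two sides at ωB97M-V/def2-TZVP//B3LYP-D3(BJ)/def2-SVP in the gas phase. I look at what the climb consists of: the 48.3 kcal/mol of electronic energy to distort partner A, the 74.8 kcal/mol of electronic energy to distort partner B and the electronic interaction energy of -52.8 kcal/mol between them add up to the barrier of 70.3 kcal/mol in electronic energy above the separated molecules at B3LYP-D3(BJ)/def2-SVP in the gas phase. A second functional on the same geometry yields a barrier in electronic energy above the separated molecules at M06-2X/def2-TZVP//B3LYP-D3(BJ)/def2-SVP in the gas phase that comes to 78.6 kcal/mol. The value I commit to is a barrier in electronic energy above the separated molecules at ωB97M-V/def2-TZVP//B3LYP-D3(BJ)/def2-SVP in the gas phase that comes to 76.8 kcal/mol. Set against that number, the blind forecast of 70.0 kcal/mol for the barrier in electronic energy above the separated molecules at ωB97M-V/def2-TZVP//B3LYP-D3(BJ)/def2-SVP in the gas phase was 6.8 kcal/mol too low.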